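`O=[C:3]([CH:8]=[N+:5]=[N-:6])[CH2:9]C1OCCO1>>[N:6]#[N:5].O=[C:3]=[CH:8][CH2:9]C1OCCO1`

`O=[C:3]([CH:8]=[N+:5]=[N-:6])[CH2:9]c1ccco1>>[N:6]#[N:5].O=[C:3]=[CH:8][CH2:9]c1ccco1`

The two reactions drawn here belong to one class: read from left to right, each is a Wolff rearrangement.

Both reactants share one frame: a carbonyl carbon C3 that carries a diazo unit on one side and a methylene carbon C9 on the other. The diazo unit consists of C8, which bears one hydrogen, and the nitrogen atoms N5 and N6, with N5 bound to C8 and N6 terminal. The reacting atoms and their bonds are alike in the 1,3-dioxolan-2-yl member and the 2-furyl member. C9-C8 forms, while C9-C3 and C8-N5 break. C3-C8 rises to a double bond, and N5 and N6 end up as dinitrogen, joined by a triple bond. The one group that is changed sits on C9, an atom on which one bond forms and another breaks. In the 1,3-dioxolan-2-yl member it is a saturated five-membered ring with two oxygen atoms, attached to C9 through the ring carbon that stands between those oxygens. In the 2-furyl member it is a furan ring, five-membered with one oxygen atom, attached to C9 through a ring carbon next to that oxygen. The organic product of each member is a ketene: C3 carries the oxygen and a double bond to C8, and C8 bears C9 with its group.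

Gaps of 1.0 kcal/mol or less are left uncalled; the energies at both levels rest on the geometries optimised at B3LYP-D3(BJ)/def2-SVP; electronic energy and the gas phase apply to every barrier here; a barrier means, for both members, the height above the reactant at its lowest located minimum. At B3LYP-D3(BJ)/def2-SVP one finds a barrier of 44.4 kcal/mol for the 1,3-dioxolan-2-yl member and of 43.9 kcal/mol for the 2-furyl member, a gap of 0.5 kcal/mol: too close to call. For the 1,3-dioxolan-2-yl member the barrier at ωB97M-V/def2-TZVP is 32.4 kcal/mol, for the 2-furyl member it is 35.9 kcal/mol: the 1,3-dioxolan-2-yl member has the lower barrier, by 3.5 kcal/mol. The 1,3-dioxolan-2-yl member's barrier moves by -12.0 kcal/mol from B3LYP-D3(BJ)/def2-SVP to ωB97M-V/def2-TZVP, the 2-furyl member's by -8.0 kcal/mol: the gap (the 2-furyl member's barrier less the 1,3-dioxolan-2-yl member's) goes from -0.5 kcal/mol to +3.5 kcal/mol and so moves by 4.0 kcal/mol. Over 65 counted pairs, made of 69 reactions of this class, the sizes of the moves have these medians: 10.3 kcal/mol for a barrier, 1.4 kcal/mol for a gap; for eight of ten gaps the move is 2.6 kcal/mol or less; of the 24 pairs whose gap is called at B3LYP-D3(BJ)/def2-SVP, the order at ωB97M-V/def2-TZVP is the same in 18, the reverse in 1 and too close to call in 5; the class's count takes in this pair too. With a further pair of the class in view, the gap at B3LYP-D3(BJ)/def2-SVP carries over to ωB97M-V/def2-TZVP as it is, within 2.6 kcal/mol in eight cases of ten; a single barrier is another matter: its median move, 10.3 kcal/mol, is at least twice the gap's, 1.4 kcal/mol; none of these numbers says how accurate either level is. Worked on this pair: a move of 4.0 kcal/mol, beyond the allowance of 2.6 kcal/mol; at B3LYP-D3(BJ)/def2-SVP the two are too close to call; at ωB97M-V/def2-TZVP the 1,3-dioxolan-2-yl member has the lower barrier.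

How often such an estimate holds was counted on some computed cases of the class; for further cases it may hold less often.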